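Let us put the step on the board: `CC(=O)c1ccc([C:5]#[N+:4][CH-:8]/[CH:3]=[N:9]/C)cc1>>CC(=O)c1ccc(-[c:5]2[n:9](C)[cH:3][cH:8][n:4]2)cc1`. Start on the left and read along the chain. C5 carries a benzene ring, and that ring has an acetyl group para to C5. C5 is triply bonded to N4, which holds the formal positive charge. Next along comes C8, with one hydrogen and the formal negative charge. C3 also carries one hydrogen and is double-bonded to N9, and N9 bears a methyl group. So the chain ends at C5 on one side and at N9 on the other. C5-N9 is the new bond, and it joins those two ends. On the right we see a five-membered ring with the methyl group still on N9. In the drawing, C5-N4 drops to a double bond, C3-N9 drops to a single bond and C8-C3 gains double-bond character.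

As drawn, from left to right, this step is a ring closure of a C-imidoyl nitrile ylide to an imidazole.

The saddle point and the minima on both sides are optimised at B3LYP-D3(BJ)/def2-SVP, and every other level we look at today is a single point on those structures. How high is the barrier to closing C5-N9? How far does that number differ from one level to the next? And what does each level give for the step as a whole?

The setting, unless another is named: electronic energy, B3LYP-D3(BJ)/def2-SVP, the gas phase, with a barrier measured from the reactant at its lowest located minimum.

For the closure we start with a barrier of 1.4 kcal/mol at B3LYP-D3(BJ)/def2-SVP in the gas phase, in electronic energy, above the reactant at its lowest located minimum. The step as a whole carries a -58.2 kcal/mol reaction energy at B3LYP-D3(BJ)/def2-SVP in the gas phase, in electronic energy, between the reactant and the product, each at its lowest located minimum.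

Now we hold the structures and change the basis set alone. The barrier to the closure here is a barrier of 1.6 kcal/mol at B3LYP-D3(BJ)/def2-TZVP//B3LYP-D3(BJ)/def2-SVP in the gas phase, in electronic energy, above the reactant at its lowest located minimum. For the whole step we write down a -55.5 kcal/mol reaction energy at B3LYP-D3(BJ)/def2-TZVP//B3LYP-D3(BJ)/def2-SVP in the gas phase, in electronic energy, between the reactant and the product, each at its lowest located minimum. In electronic energy in the gas phase, the change from B3LYP-D3(BJ)/def2-SVP to B3LYP-D3(BJ)/def2-TZVP//B3LYP-D3(BJ)/def2-SVP moves the barrier, counted from the reactant at its lowest located minimum, by 0.2 kcal/mol: the two values count as about the same.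

Next we keep that basis set and bring in another functional. This single point carries a barrier of 1.7 kcal/mol at PBE0-D3(BJ)/def2-TZVP//B3LYP-D3(BJ)/def2-SVP in the gas phase, in electronic energy, above the reactant at its lowest located minimum. On the same structures the step has a -63.1 kcal/mol reaction energy at PBE0-D3(BJ)/def2-TZVP//B3LYP-D3(BJ)/def2-SVP in the gas phase, in electronic energy, between the reactant and the product, each at its lowest located minimum. In electronic energy in the gas phase, the change from B3LYP-D3(BJ)/def2-SVP to PBE0-D3(BJ)/def2-TZVP//B3LYP-D3(BJ)/def2-SVP moves the barrier, counted from the reactant at its lowest located minimum, by 0.3 kcal/mol: the two values count as about the same.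

A third functional remains, and we take it on both basis sets, beginning with the one used for the geometry. There the closure has a barrier of 1.4 kcal/mol at ωB97X-D/def2-SVP//B3LYP-D3(BJ)/def2-SVP in the gas phase, in electronic energy, above the reactant at its lowest located minimum. The whole step comes with a -68.3 kcal/mol reaction energy at ωB97X-D/def2-SVP//B3LYP-D3(BJ)/def2-SVP in the gas phase, in electronic energy, between the reactant and the product, each at its lowest located minimum. In electronic energy in the gas phase, the change from B3LYP-D3(BJ)/def2-SVP to ωB97X-D/def2-SVP//B3LYP-D3(BJ)/def2-SVP moves the barrier, counted from the reactant at its lowest located minimum, by 0.0 kcal/mol: the two values count as about the same.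

Then the other basis set goes on the board. The closure now shows a barrier of 1.7 kcal/mol at ωB97X-D/def2-TZVP//B3LYP-D3(BJ)/def2-SVP in the gas phase, in electronic energy, above the reactant at its lowest located minimum. For the whole step we note a -65.5 kcal/mol reaction energy at ωB97X-D/def2-TZVP//B3LYP-D3(BJ)/def2-SVP in the gas phase, in electronic energy, between the reactant and the product, each at its lowest located minimum. In electronic energy in the gas phase, the change from B3LYP-D3(BJ)/def2-SVP to ωB97X-D/def2-TZVP//B3LYP-D3(BJ)/def2-SVP moves the barrier, counted from the reactant at its lowest located minimum, by 0.3 kcal/mol: the two values count as about the same.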